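In `CC(=O)[C:3]#[N+:8][O-:5]` the carbon C3 carries an acetyl group on one side and is triply bonded to N8 on the other, and N8 bears the oxide oxygen O5. In `[CH2:2]=[CH:6]N(C)C` the carbon C6 holds a dimethylamino group, while C2 is an unsubstituted methylene end. To reach `CC(=O)[C:3]1=[N:8][O:5][CH2:2][C@@H:6]1N(C)C`, C3-C6 forms and O5-C2 forms, C3-N8 drops to a double bond and C6-C2 drops to a single bond. The product is a ring of five atoms in which the amino-bearing carbon stands next to the acetyl-bearing one.

From the structures alone, the forecaster reasoned that the carbonyl group next to C3 makes this carbon more electrophilic. It reasoned likewise that the lone pair of the amine nitrogen pushes electron density into the alkene. The forecaster concluded that such a pairing should react more easily than a simple alkene would. For the reaction energy, the forecaster argued that two pi bonds are traded for two sigma bonds, and it thought that the lost conjugation of the amine with the alkene would cost only a small penalty. A strongly energy-releasing ring closure was therefore expected.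

A convention is needed before any energy is quoted: barriers are counted from the separated molecules; unless something else is named they are given in electronic energy, in the gas phase, at ωB97M-V/def2-TZVP//B3LYP-D3(BJ)/def2-SVP. For the climb to the saddle point, whose reacting atoms form a ring of five, the calculation finds a barrier in electronic energy above the separated molecules at ωB97M-V/def2-TZVP//B3LYP-D3(BJ)/def2-SVP in the gas phase that comes to 13.6 kcal/mol. The blind forecast of 12.0 kcal/mol for the barrier in electronic energy above the separated molecules at ωB97M-V/def2-TZVP//B3LYP-D3(BJ)/def2-SVP in the gas phase lies 1.6 kcal/mol under the calculated value and counts as a hit. Across the whole step there is a -47.7 kcal/mol reaction energy in electronic energy between the separate, relaxed molecules of the two sides at ωB97M-V/def2-TZVP//B3LYP-D3(BJ)/def2-SVP in the gas phase. On this second quantity, the blind forecast of -46.0 kcal/mol for the reaction energy in electronic energy between the separate, relaxed molecules of the two sides at ωB97M-V/def2-TZVP//B3LYP-D3(BJ)/def2-SVP in the gas phase lies 1.7 kcal/mol over the calculated value and counts as a hit.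

The same saddle point can be quoted in other kinds of energy. With vibrations at rest included, going from electronic energy to electronic energy with zero-point energy at B3LYP-D3(BJ)/def2-SVP in the gas phase moves the barrier, counted from the separated molecules, by 0.8 kcal/mol, which counts as about the same. One step on, going from electronic energy to enthalpy at B3LYP-D3(BJ)/def2-SVP in the gas phase moves the barrier, counted from the separated molecules, by 0.3 kcal/mol, which counts as about the same. The free energy of activation is the difference in free energy between the saddle point and the starting molecules, with thermal and entropic terms counted at a chosen temperature and standard state. For this quantity, going from electronic energy to free energy (harmonic, 1 atm) at B3LYP-D3(BJ)/def2-SVP in the gas phase raises the barrier, counted from the separated molecules, by 13.6 kcal/mol. The other treatment of the low modes yields a barrier in free energy (low modes after Grimme, 1 atm) above the separated molecules at ωB97M-V/def2-TZVP//B3LYP-D3(BJ)/def2-SVP in the gas phase that comes to 27.8 kcal/mol. The other standard state then gives a barrier in free energy (low modes after Grimme, 1 M) above the separated molecules at ωB97M-V/def2-TZVP//B3LYP-D3(BJ)/def2-SVP in the gas phase that comes to 25.9 kcal/mol.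

The level of theory can also be exchanged on fixed geometries: the barrier in electronic energy above the separated molecules in the gas phase, always with the saddle point and the minima on both sides as optimised at B3LYP-D3(BJ)/def2-SVP, comes to 8.2 kcal/mol at B3LYP-D3(BJ)/def2-SVP, 13.6 kcal/mol at M06-2X/6-311+G(d,p), 8.9 kcal/mol at PBE0-D3(BJ)/def2-SVP, 12.8 kcal/mol at ωB97X-D/def2-SVP and 13.6 kcal/mol at ωB97M-V/def2-TZVP. Among the individual shifts, set against B3LYP-D3(BJ)/def2-SVP, M06-2X/6-311+G(d,p)//B3LYP-D3(BJ)/def2-SVP raises the barrier, counted from the separated molecules, by 5.4 kcal/mol, both in electronic energy in the gas phase. A continuum around the molecules comes last: going from the gas phase to the SMD (solvation model based on density) continuum model of toluene at B3LYP-D3(BJ)/def2-SVP, in electronic energy, raises the barrier, counted from the separated molecules, by 2.1 kcal/mol. For the second medium, going from the gas phase to the SMD (solvation model based on density) continuum model of acetonitrile at B3LYP-D3(BJ)/def2-SVP, in electronic energy, raises the barrier, counted from the separated molecules, by 2.6 kcal/mol.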